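How close does a forecast made from the structures alone come to the calculated barrier and transition state of this step?

Let us start with what the forecaster had in front of it. It could see the two structures, the bonds that change, the level and the medium, and it could see no number of the calculation. Here is the step, with the reacting atoms labelled: `COC(=O)[C:1](C(C)=O)=[N+:5]=[N-:4].N#C[C:6](C#N)=[CH2:8]>>COC(=O)[C@@:1]1(C(C)=O)[N:5]=[N:4][CH2:8][C:6]1(C#N)C#N`. The step drawn here, read from left to right, is a 1,3-dipolar cycloaddition of a diazo compound to an alkene. Partner A is `COC(=O)[C:1](=[N+:5]=[N-:4])C(C)=O`, which bears C1, N4 and N5, and partner B is `[CH2:8]=[C:6](C#N)C#N`, which bears C6 and C8.

Read the drawing atom by atom. C1 carries the ester group and the acetyl group and is bonded to N5, and N5 is bonded to the end nitrogen N4. C6 carries two cyano groups, and C8 is the methylene end of the alkene. C1-C6 and N4-C8 form, so a ring of five atoms closes. C1-N5 drops to a single bond, and so does C6-C8.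

From there the forecaster began with the substituents. The forecaster reasoned that the ester and acetyl groups would pull density out of the dipole and blunt C1 as a nucleophile. It reasoned, mistakenly, that N4 would then be the better donor end, which in a diazo compound is the carbon. C8 should be the end that a nucleophile approaches. The forecaster argued that the two cyano groups on C6 would stabilise the negative charge there. The forecaster expected N4-C8 to be well along at the transition state. It expected C1-C6 to stay long, since that bond would join two fully substituted carbons. For the energy, the forecaster thought the two partners poorly matched in their frontier orbitals. It reasoned that joining two molecules into one would also cost entropy. The forecaster assumed the barrier above the complex would carry both costs. The forecaster concluded that one advanced bond and one long bond would put the transition state midway, in a central position.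

Now we can turn to the calculated structure, one question at a time. The saddle point has a single imaginary frequency of 403i cm-1. Start with the bond between the two substituted carbons: the optimised structure has a C1-C6 distance of 2.44 Å at the transition state, and the forecast of 2.55 Å for C1-C6 was 0.11 Å too long, which counts as a hit. At the nitrogen end the structure has an N4-C8 distance of 1.77 Å. The forecast of 2.05 Å for N4-C8 was 0.28 Å too long. For scale, the product structure has a C1-C6 distance of 1.58 Å at the product end of the path and an N4-C8 distance of 1.47 Å.

Distances are one measure, and electrons give another. By bond order is meant the Wiberg bond order in the IAO basis, by charge the IAO charge, at B3LYP-D3(BJ)/def2-SVP. The two new bonds stand at a C1-C6 bond order of 0.26 at the transition state and an N4-C8 bond order of 0.62. The three remaining bonds of the ring show a C1-N5 bond order of 1.28, a C6-C8 bond order of 1.26 and an N5-N4 bond order of 2.15. C1-C6 stands at 28% of its change in bond order, and N4-C8 stands at 62% of its change in bond order. On average the two forming bonds stand at 45% of their change in bond order, with a synchronicity of 0.62 at the transition state. On the look of the saddle point, the blind forecast that the transition state would be central holds: this is a central transition state. The path runs in one stage, and at the transition state, N4-C8 is further along than C1-C6. Of the stretching of the two forming bonds in the imaginary mode, N4-C8 makes up 65%.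

What passes between the two molecules on the way up? Partner A has given up 0.16 e of charge at the transition state, and partner B has taken up 0.16 e of charge at the transition state. Turning to the orbitals, the gap from the HOMO of partner A to the LUMO of partner B at B3LYP-D3(BJ)/def2-SVP, 4.2 eV, is smaller than the gap from the HOMO of partner B to the LUMO of partner A at B3LYP-D3(BJ)/def2-SVP, 6.3 eV.

That leaves the energy, which needs its convention stated plainly. Energies are given in free energy (harmonic, 1 atm) at ωB97M-V/def2-TZVP//B3LYP-D3(BJ)/def2-SVP in the gas phase and a barrier is counted from the complex of the two partners, unless something else is named. Across the whole step the calculation has a reaction energy that comes to -1.1 kcal/mol between the minima at the two ends of the path, in free energy (harmonic, 1 atm) at ωB97M-V/def2-TZVP//B3LYP-D3(BJ)/def2-SVP in the gas phase. Next we ask what it costs to bend each molecule into its shape at the saddle point. The electronic distortion energy of partner A at B3LYP-D3(BJ)/def2-SVP in the gas phase, 25.7 kcal/mol, is larger than that of partner B, 15.1 kcal/mol. Against that cost stands an electronic interaction energy of -26.3 kcal/mol between the two distorted partners at the transition state at B3LYP-D3(BJ)/def2-SVP in the gas phase. The 25.7 kcal/mol of electronic energy to distort partner A, the 15.1 kcal/mol of electronic energy to distort partner B and the electronic interaction energy of -26.3 kcal/mol between them add up to the barrier of 14.5 kcal/mol in electronic energy above the separated molecules at B3LYP-D3(BJ)/def2-SVP in the gas phase. The figure that answers your question about the height is a barrier that comes to 31.0 kcal/mol above the complex of the two partners, in free energy (harmonic, 1 atm) at ωB97M-V/def2-TZVP//B3LYP-D3(BJ)/def2-SVP in the gas phase. The blind forecast of 24.0 kcal/mol for the barrier in free energy (harmonic, 1 atm) above the complex of the two partners at ωB97M-V/def2-TZVP//B3LYP-D3(BJ)/def2-SVP in the gas phase was 7.0 kcal/mol too low.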